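`CS[CH:7]=[C:9]=O.COC(=O)OC[CH:6]=[O:2]`

Question: when five ketenes add to one and the same aldehyde, which quantities change from member to member along with the barrier?

The structures come before any energy. On one side stands the aldehyde `COC(=O)OC[CH:6]=[O:2]`, the same in all five members. Its reacting atoms are the carbonyl carbon C6 and the carbonyl oxygen O2. C6 carries a hydrogen and a methylene group, and that methylene group leads through an oxygen to a methyl carbonate. On the other side stands a ketene, a chain of C7, C9 and a terminal oxygen. C9 is bonded to C7 and to that oxygen. C7 carries one hydrogen and the group that varies. The five ketenes are the methylthio member `CSC=C=O`, the ethyl member `CCC=C=O`, the chloro member `O=C=CCl`, the trifluoromethyl member `O=C=CC(F)(F)F` and the fluoro member `O=C=CF`.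

All five run the same reaction; for the methylthio member it is `CS[CH:7]=[C:9]=O.COC(=O)OC[CH:6]=[O:2]>>COC(=O)OC[C@@H:6]1[C@@H:7](SC)[C:9](=O)[O:2]1`. Two bonds form: C7-C6 and C9-O2. C7-C9 drops to a single bond, and C6-O2 drops to a single bond. Each product as drawn holds a four-membered ring of three carbons and one oxygen, with a carbonyl group on one of the ring carbons. O2 becomes the ring oxygen, and the terminal oxygen of the ketene stays on C9 as the carbonyl oxygen.

The variation sits directly on a reacting atom, C7, which is bonded to C9 and takes up the new bond to C6. By the atom that ties the group to C7, the members fall into three sets. In the ethyl and trifluoromethyl members that atom is a carbon. In the chloro and fluoro members it is a halogen, chlorine in one and fluorine in the other. In the methylthio member it is a sulfur, which carries a methyl group. The two carbon-bound groups differ one atom along: the attached carbon bears three fluorine atoms in one, and a methyl group and two hydrogens in the other. The aldehyde and the list of bonds that change stay the same throughout.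

What is open: how high is each barrier, and what goes along with it? Is it the reaction energy, a charge, a distance, or how evenly the bonds change?

Now the energies. What follows is electronic energy at ωB97M-V/def2-TZVP on geometries from B3LYP-D3(BJ)/def2-SVP in the gas phase wherever nothing else is named, with each barrier counted from the separated molecules. For these five additions, in rising order of the barrier in electronic energy above the separated molecules at ωB97M-V/def2-TZVP//B3LYP-D3(BJ)/def2-SVP in the gas phase: the fluoro member, 12.1 kcal/mol; the chloro member, 16.7 kcal/mol; the ethyl member, 21.5 kcal/mol; the methylthio member, 22.6 kcal/mol, and the trifluoromethyl member, 23.4 kcal/mol, about the same. The series thereby spans a range of 11.3 kcal/mol between the lowest and the highest value of the barrier in electronic energy above the separated molecules at ωB97M-V/def2-TZVP//B3LYP-D3(BJ)/def2-SVP in the gas phase in the series.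

The reaction energies are the next quantity to look at. In rising order of the reaction energy in electronic energy between the separate, relaxed molecules of the two sides at ωB97M-V/def2-TZVP//B3LYP-D3(BJ)/def2-SVP in the gas phase: the fluoro member, -46.0 kcal/mol; the chloro member, -39.2 kcal/mol; the ethyl member, -37.2 kcal/mol; the methylthio member, -33.4 kcal/mol, and the trifluoromethyl member, -33.4 kcal/mol, about the same. Does the reaction energy go along with the barrier here?

Among the five members, in every pair that differs in both, the lower barrier in electronic energy above the separated molecules at ωB97M-V/def2-TZVP//B3LYP-D3(BJ)/def2-SVP in the gas phase goes with the lower reaction energy between the separate, relaxed molecules of the two sides.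

Next comes the distribution of charge at the transition state. The bond orders are of Wiberg's kind, in the IAO basis and the charges are IAO charges, at B3LYP-D3(BJ)/def2-SVP. C7 bears the group that varies. What charge does it carry there? In rising order of the charge on C7 at the transition state: the methylthio member, -0.45 e; the trifluoromethyl member, -0.39 e; the chloro member, -0.33 e; the ethyl member, -0.29 e; the fluoro member, -0.04 e. Does the charge on C7 go along with the barrier?

Among the five members, in eight of the nine pairs that differ in both, the lower barrier in electronic energy above the separated molecules at ωB97M-V/def2-TZVP//B3LYP-D3(BJ)/def2-SVP in the gas phase goes with the less negative charge on C7 at the transition state, in the other one with the more negative.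

Two other carbon atoms take up new bonds: C9 the bond to O2, and C6 the bond to C7. What charges do they carry? In rising order of the charge on C9 at the transition state: the fluoro member, 0.42 e, and the methylthio member, 0.42 e, about the same; the chloro member, 0.46 e, and the ethyl member, 0.46 e, and the trifluoromethyl member, 0.47 e, about the same. For the aldehyde carbon, in rising order of the charge on C6 at the transition state: the methylthio member, 0.17 e; the fluoro member, 0.21 e, and the chloro member, 0.22 e, and the ethyl member, 0.22 e, and the trifluoromethyl member, 0.22 e, about the same.

Then the distances. C9 and O2 start in separate molecules and end bonded in the ring. How far apart do they stand at the transition state? The optimised structures have a C9-O2 distance of 1.69 Å at the transition state of the methylthio member, a C9-O2 distance of 1.83 Å at the transition state of the ethyl member and a C9-O2 distance of 1.87 Å at the transition state of the chloro member. Beside these stand a C9-O2 distance of 1.68 Å at the transition state of the trifluoromethyl member and a C9-O2 distance of 1.86 Å at the transition state of the fluoro member. Does this distance go along with the barrier?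

Among the five members, in every pair that differs in both, the lower barrier in electronic energy above the separated molecules at ωB97M-V/def2-TZVP//B3LYP-D3(BJ)/def2-SVP in the gas phase goes with the longer C9-O2 distance at the transition state; in two further pairs the barrier differs though that distance does not.

The remaining question is how evenly and how far the two forming bonds have come. In rising order of the synchronicity at the transition state: the methylthio member, 0.66; the trifluoromethyl member, 0.81, and the fluoro member, 0.84, about the same; the chloro member, 0.92, and the ethyl member, 0.93, about the same. At the transition state of the methylthio member, C9-O2 is further along than C7-C6. On average the two forming bonds stand at 37% of their change in bond order at the transition state of the methylthio member, and the transition state of the methylthio member is early. On average the two forming bonds stand at 31% of their change in bond order at the transition state of the fluoro member, and the transition state of the fluoro member is early. On average the two forming bonds stand at 43% of their change in bond order at the transition state of the trifluoromethyl member, and the transition state of the trifluoromethyl member is central.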